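`C[B:3](C)[C@H:8]1[CH:9]=[CH:1][CH:6]=[C:4]1C1CC1>>C[B:3](C)[C@@H:9]1[CH:8]=[C:4](C2CC2)[CH:6]=[CH:1]1`

`COC[C:4]1=[CH:6][CH:1]=[CH:9][C@H:8]1[B:3](C)C>>COC[C:4]1=[CH:8][C@H:9]([B:3](C)C)[CH:1]=[CH:6]1`

The two reactions drawn here belong to one class: read from left to right, each is a [1,5]-sigmatropic shift of a boryl group around a cyclopentadiene ring.

The single change between the two structures is the group on C4: a cyclopropyl group, joined through one carbon of its three-membered ring, in the cyclopropyl member, and a methylene carbon bearing a methoxy group in the methoxymethyl member. Each reactant is a cyclopentadiene whose five ring atoms are C8, C9, C1, C6 and C4. C8 is the saturated ring atom, and it carries one hydrogen and a dimethylboryl group, attached through B3. As drawn, the ring double bonds are C9-C1 and C6-C4. In both members, B3-C9 forms and B3-C8 breaks. The boryl group passes from C8 to the adjacent ring atom C9 and keeps its two methyl groups. Around the ring, C9-C1 and C6-C4 each drop to a single bond, while C8-C4 and C1-C6 each rise to a double bond. The varied group stands on C4, a ring atom directly bonded to C8, the atom that gives up boron. Each product is an isomer of its reactant: a cyclopentadiene with the boryl group on the saturated atom C9, and with C8 lying between C9 and the substituted atom C4.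

One set of geometries, from B3LYP-D3(BJ)/def2-SVP, serves both kinds of energy, and the harmonic frequencies come from there too; a gap is called only where it is larger than 1.0 kcal/mol; the zero of both barriers is the reactant at its lowest located minimum; the numbers compared are barriers at B3LYP-D3(BJ)/def2-SVP in the gas phase; for the free energies every molecule counts as an ideal gas at 1 atm and 298.15 K.

The cyclopropyl member's barrier stands at 3.6 kcal/mol and the methoxymethyl member's at 6.4 kcal/mol in electronic energy, a gap of 2.8 kcal/mol with the cyclopropyl member as the lower.

In free energy one finds a barrier of 4.2 kcal/mol for the cyclopropyl member and of 6.3 kcal/mol for the methoxymethyl member, a gap of 2.1 kcal/mol with the cyclopropyl member as the lower.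

Going from electronic energy to free energy, the barrier of the cyclopropyl member moves by +0.6 kcal/mol, that of the methoxymethyl member by -0.1 kcal/mol; with its sign, as the methoxymethyl member's barrier less the cyclopropyl member's, the gap reads +2.8 kcal/mol and then +2.1 kcal/mol: a move of 0.7 kcal/mol.

With 71 pairs of 53 reactions of this class counted, a barrier's move has a median size of 0.6 kcal/mol, a gap's move one of 0.3 kcal/mol, and eight of ten gaps move by no more than 0.7 kcal/mol; where the gap is called in electronic energy, in 45 pairs, the order holds in free energy in 36, turns in none and is too close to call in 9; this pair is among those counted.

Where a further pair of the class comes in, take the gap in electronic energy as the estimate of the gap in free energy, usually to within 0.7 kcal/mol; against a gap's 0.3 kcal/mol, a barrier's own median move is 0.6 kcal/mol: twice as much or more; these numbers leave aside how near the harmonic treatment comes to the truth.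

With 0.7 kcal/mol, the move of this pair's gap lies within the allowance of 0.7 kcal/mol; the cyclopropyl member has the lower barrier in electronic energy and in free energy alike: the order holds.

How often such an estimate holds was counted on some computed cases of the class; for further cases it may hold less often.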